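Which bonds have to be made and broken in `[cH:10]1[cH:5][n:6][n:9][cH:8][n:2]1.C/[CH:4]=[CH:11]/[N+](=O)[O-]>>C[C@@H:4]1[C@H:5]2[CH:10]=[N:2][C@H:8]([N:9]=[N:6]2)[C@H:11]1[N+](=O)[O-]`?

The step drawn here, read from left to right, is a Diels-Alder reaction of an azine with an alkene.

Two bonds form, C5-C4 and C8-C11, and no bond breaks outright. Both new bonds link the two molecules. The azine is a six-membered ring of three nitrogens and three carbons, with one hydrogen on each carbon. In ring order its atoms are C10, C5, N6, N9, C8 and N2. C5 stands between C10 and N6, C8 between N9 and N2, and these two carbons are opposite each other in the ring. The alkene has a methyl group on C4 and a nitro group on C11, with one hydrogen on each of these carbons, and the two groups are drawn trans across the double bond. In the product, C4 is bonded to C5, C11, the methyl carbon and one hydrogen; C11 is bonded to C8, C4, the nitro nitrogen and one hydrogen. C4-C11 drops to a single bond. C5-N6, N9-C8, C10-C5 and C8-N2 each drops to a single bond. N6-N9 and C10-N2 each rises to a double bond. The product is bicyclic: C5 and C8 are its bridgeheads, joined by three bridges of two atoms each, C4-C11, N6-N9 and C10-N2.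

All energies are electronic energies in the gas phase; a reaction energy is the difference between the separate, relaxed molecules of the two sides; the geometries come from B3LYP-D3(BJ)/def2-SVP and stay the same at both levels. The reaction energy of this step is -3.2 kcal/mol at B3LYP/def2-SVP, -12.6 kcal/mol at B3LYP-D3(BJ)/def2-SVP, a shift of -9.4 kcal/mol. For this class (586 counted steps), the shift has its median at -10.4 kcal/mol; -12.3 kcal/mol to -8.6 kcal/mol holds eight of ten; among those counted, this step lies inside that span. Given a further step of the class, the class's rule gives its reaction energy at B3LYP-D3(BJ)/def2-SVP as the one at B3LYP/def2-SVP less 10.4 kcal/mol, usually to within 1.9 kcal/mol, as far as that span reaches from the median; the margin is on the shift between the two levels alone, not on how accurate either level is. Applied to this step, the rule turns -3.2 kcal/mol into -13.6 kcal/mol (less 10.4 kcal/mol); the value computed at B3LYP-D3(BJ)/def2-SVP is -12.6 kcal/mol; 1.0 kcal/mol apart, inside the margin.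

How often such an estimate holds was counted on some computed cases of the class; for further cases it may hold less often.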